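The isobutyl member: `CO[C@@H:9]1[C:4](=O)[CH:3]=[C:2]1CC(C)C>>CO/[CH:9]=[C:2](/CC(C)C)[CH:3]=[C:4]=O`

The 4-chlorophenyl member: `CO[C@@H:9]1[C:4](=O)[CH:3]=[C:2]1c1ccc(Cl)cc1>>CO/[CH:9]=[C:2](/c1ccc(Cl)cc1)[CH:3]=[C:4]=O`

The two reactions shown share their class: either one, taken from left to right as drawn, is an electrocyclic ring opening of a cyclobutenone to a vinylketene.

Both the isobutyl member and the 4-chlorophenyl member have the same four-membered ring on the left-hand side, made up of C2, C3, C4 and C9, with a double bond between C2 and C3, a ketone on C4 and a methoxy group on C9. On the right-hand side of both, that ring is gone and an open chain stands in its place, with the methoxy group on C9 at one end and the ketene oxygen on C4 at the other.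

The bond changes are the same in both reactions. C4-C9 breaks. C2-C9 rises to a double bond. C4-C3 rises to a double bond. C3-C2 drops to a single bond.

The one group that is changed sits on C2 on both sides, so it stands on an atom whose bonds change, and C2 is bonded to C9, one end of the bond that breaks. In the isobutyl member, the isobutyl group is joined to C2 through its methylene carbon. In the 4-chlorophenyl member, a benzene ring is joined to C2, with the chlorine on the ring position opposite the point of attachment.

The four numbers rest on the structures optimised in the gas phase; a reaction energy is, for both members, the difference between the reactant and the product, each at its lowest located minimum, left-hand side subtracted from right-hand side; lower means further towards the negative; at 1.0 kcal/mol or less apart, two reaction energies are too close to call; what is compared throughout is the electronic reaction energy at B3LYP-D3(BJ)/def2-SVP.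

In the gas phase, -4.8 kcal/mol is computed as the reaction energy of the isobutyl member, -3.4 kcal/mol as that of the 4-chlorophenyl member; the isobutyl member's reaction energy is the lower of the two, by 1.4 kcal/mol.

The isobutyl member has a reaction energy of -4.1 kcal/mol in a conductor-like polarizable continuum model of toluene, the 4-chlorophenyl member one of -2.6 kcal/mol: the isobutyl member is lower in reaction energy by 1.5 kcal/mol.

The 4-chlorophenyl member's reaction energy less the isobutyl member's equals the energy of an exchange on paper, in which the 4-chlorophenyl member's reaction runs forwards and the isobutyl member's backwards.

On going from the gas phase to the conductor-like model of toluene the reaction energy of the isobutyl member shifts by +0.7 kcal/mol, the one of the 4-chlorophenyl member by +0.8 kcal/mol: the difference goes from +1.4 kcal/mol to +1.5 kcal/mol, a change of 0.1 kcal/mol.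

Within the class (275 counted pairs from 256 reactions), the median shift of a reaction energy is 1.0 kcal/mol in size, the median change of a difference 0.3 kcal/mol; eight in ten differences change by 0.5 kcal/mol or less; 198 pairs can be ranked in the gas phase, and in the conductor-like model of toluene the ranking is unchanged in 188, reversed in none and lost, as too close, in 10; that count includes this pair.

For a pair of the class that was not counted, carry the difference in the gas phase over unchanged; eight times out of ten the difference in the conductor-like model of toluene lies within 0.5 kcal/mol of that; in 188 of the 198 ranked pairs the lower member stays the same; single reaction energies are shifted at least twice as much, 1.0 kcal/mol against 0.3 kcal/mol in the median; the 0.5 kcal/mol reflects how the differences scatter, not how accurate the continuum model is.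

This pair: a change of 0.1 kcal/mol in the difference, within the 0.5 kcal/mol that covers eight pairs in ten; the isobutyl member stays the lower member, in the gas phase and in the conductor-like model of toluene.

How often such an estimate holds was counted on some computed cases of the class; for further cases it may hold less often.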